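What sits at the reacting atoms? Read it off the drawing, `CC(=O)c1ccc([C:1]#[N+:7][N-:8][CH:9]=[CH2:5])cc1>>CC(=O)c1ccc([C:1]2=[N:7][N:8]=[CH:9][CH2:5]2)cc1`: C1 carries a benzene ring with an acetyl group para to it, and C5 is a methylene end with two hydrogens. As drawn, from left to right, this step is a 1,5-electrocyclisation of an N-vinyl nitrile imine.

What do you have on the left? An open chain: C1 is triple-bonded to N7, N7 bears the formal plus charge, and N8 next to it bears the formal minus charge. N8 is joined to C9, which has one hydrogen and is double-bonded to C5. And on the right? A neutral five-membered ring, made up of C1, N7, N8, C9 and C5.

Which bond is new? C1-C5 forms and closes the ring, and you will find no bond gone from the drawing. On the left, C1 has two neighbours, a carbon of the benzene ring and N7; on the right it has three, with C5 as the new one. Which drawn bonds change their order? The triple bond C1-N7 appears as a double bond on the right. C9-C5 drops to a single bond, and N8-C9 rises to a double bond. Both formal charges are gone from the right-hand side.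

A reaction energy is the difference between the reactant and the product, each at its lowest located minimum; both levels are run on one set of geometries, from B3LYP-D3(BJ)/def2-SVP; the energies are electronic, in the gas phase. At B3LYP/def2-SVP this step's reaction energy is -35.4 kcal/mol; at B3LYP-D3(BJ)/def2-SVP it is -37.5 kcal/mol; that is a shift of -2.1 kcal/mol. Within the class, over 133 counted steps, the median shift is -1.5 kcal/mol and eight of ten fall between -2.1 kcal/mol and -0.7 kcal/mol; this step is among those counted and lies at the lower end of that span. With a further step of this class in hand, take 1.5 kcal/mol off its reaction energy at B3LYP/def2-SVP to estimate the one at B3LYP-D3(BJ)/def2-SVP, give or take 0.8 kcal/mol, as far as that span reaches from the median; what the margin covers is the shift's spread among the counted steps, not the error of either level. Applied to this step, the rule turns -35.4 kcal/mol into -36.9 kcal/mol (less 1.5 kcal/mol); at B3LYP-D3(BJ)/def2-SVP the calculation gives -37.5 kcal/mol; the difference, 0.6 kcal/mol, is inside the margin. With the geometries unchanged, a better level, ωB97M-V/def2-TZVP, gives this step a reaction energy of -50.1 kcal/mol.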